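The forecaster could see two drawn molecules, the bonds that change, the level of theory, the medium and the question put to it; it could see no number from the calculation. The reaction as drawn is `C1CC1/[CH:4]=[S+:3]/[O-:6].C[C:7]#[C:8]c1ccoc1>>C[C:7]1=[C:8](c2ccoc2)[C@@H:4](C2CC2)[S:3][O:6]1`. As drawn, from left to right, this step is a 1,3-dipolar cycloaddition of a sulfine (a thiocarbonyl oxide) to an alkyne. Partner A is `[O-:6]/[S+:3]=[CH:4]/C1CC1`, which bears S3, C4 and O6, and partner B is `C[C:7]#[C:8]c1ccoc1`, which bears C7 and C8.

What can be read off the drawing? In partner A, C4 carries the cyclopropyl group and a double bond to S3, and S3 carries O6, with a positive formal charge on S3 and a negative one on O6. In partner B, C7 carries the methyl group, C8 carries the furan ring, and a triple bond joins the two. C4-C8 and O6-C7 are the two bonds that form, and they close a ring of the five atoms C4, S3, O6, C7 and C8. C4-S3 drops to a single bond, and the triple bond between C7 and C8 ends as the double bond of the ring.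

How high should the climb be? The forecaster reasoned that the linear alkyne would have to bend at both ends, and that this would make the step demanding. It reasoned that the furan ring on C8 would act as a pi donor, that C8 would carry building positive character and that C7 would gather electron density. That polarity was mistakenly expected to suit partner A, with O6 as the electron-rich end and C4 as the electrophilic end; in the drawn addition it would pair like with like, O6 with C7 and C4 with C8. On the forecaster's premise, the barrier would sit below that of an unactivated alkyne, but the step would still be demanding. It assumed as well that the functional would give a barrier on the high side.

What should the two new bonds look like at the saddle point? The forecaster argued that C4-C8 would profit most from the polarization by the furan ring. It mistakenly assumed that a carbon-carbon bond would form at a shorter distance than a carbon-oxygen bond; other things being equal, a carbon-oxygen bond is the shorter. On the forecaster's reasoning, C4-C8 should be the shorter of the two partial bonds, and O6-C7 should be the longer one.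

Where on the path should the saddle point lie? Both partial bonds would remain longer than their final values, and the alkyne would be only partly bent. The forecaster concluded that the transition state would sit midway along the path.

The energies come first. What follows is electronic energy at ωB97X-D/def2-TZVP on geometries from B3LYP-D3(BJ)/def2-SVP in the gas phase wherever nothing else is named, with each barrier counted from the complex of the two partners. Which pair of frontier orbitals lies closer in energy? The gap from the HOMO of partner A to the LUMO of partner B at B3LYP-D3(BJ)/def2-SVP, 6.3 eV, is larger than the gap from the HOMO of partner B to the LUMO of partner A at B3LYP-D3(BJ)/def2-SVP, 4.1 eV.

What do the partners pay to reach the saddle point, and what do they get back? The 12.7 kcal/mol of electronic energy to distort partner A, the 13.0 kcal/mol of electronic energy to distort partner B and the electronic interaction energy of -13.7 kcal/mol between them add up to the barrier of 12.0 kcal/mol in electronic energy above the separated molecules at B3LYP-D3(BJ)/def2-SVP in the gas phase.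

How high is the climb from the complex? The calculation gives a barrier of 30.5 kcal/mol in electronic energy above the complex of the two partners at ωB97X-D/def2-TZVP//B3LYP-D3(BJ)/def2-SVP in the gas phase. The blind forecast of 20.0 kcal/mol for the barrier in electronic energy above the complex of the two partners at ωB97X-D/def2-TZVP//B3LYP-D3(BJ)/def2-SVP in the gas phase came out 10.5 kcal/mol too low. The closed ring comes with a reaction energy of -43.3 kcal/mol in electronic energy between the minima at the two ends of the path at ωB97X-D/def2-TZVP//B3LYP-D3(BJ)/def2-SVP in the gas phase.

Now the geometry of the saddle point. The optimised structure has a C4-C8 distance of 2.30 Å at the transition state. The forecast of 2.15 Å for C4-C8 came out 0.15 Å too short, which counts as a hit. The oxygen side shows an O6-C7 distance of 2.07 Å. The forecast of 2.35 Å for O6-C7 came out 0.28 Å too long. The guess that C4-C8 would be the shorter of the two partial bonds does not hold. The ring then closes with a C4-C8 distance of 1.52 Å at the product end of the path and an O6-C7 distance of 1.36 Å.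

One scale is still needed for the last question. The charges are IAO charges and the bond orders are of Wiberg's kind, in the IAO basis, at B3LYP-D3(BJ)/def2-SVP.

How far have the new bonds come? The bond order of C4-C8 at the transition state, 0.30, and that of O6-C7, 0.32, are about the same. C4-C8 has made 31% of its change in bond order at the transition state, and O6-C7 has made 30% of its change in bond order. At the transition state, C4-C8 and O6-C7 are about equally far along, with a synchronicity of 0.99 at the transition state. Among the bonds of the partners, the calculation has C4-S3 with a bond order of 1.32 at the transition state, C8-C7 with a bond order of 2.35 and O6-S3 with a bond order of 1.12. The path runs in one stage. The two forming bonds have made 30% of their change in bond order on average at the transition state. The blind forecast that the transition state would be central does not hold: the saddle point is early.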